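A: The bonds at stake stand in `C[C:7]1=[CH:6][CH2:3][CH:4]=[C:1](Cc2ccccc2)[CH2:10]1>>C[c:7]1[cH:6][cH:3][cH:4][c:1](Cc2ccccc2)[cH:10]1.[H][H]`: H3-C3 breaks, C10-H10 breaks, and H3-H10 forms.

B: Where are those two hydrogens drawn?

A: H3 stands on C3 and H10 on C10, both carbons of the six-membered ring. Each route round the ring from C3 to C10 passes two atoms: C6 and C7 on one side, C4 and C1 on the other.

B: And the substituents?

A: A methyl group stands on C7 and a benzyl group on C1, so C10 lies between the two substituted carbons. Neither group carries a bond that the step makes or breaks.

B: What becomes of the ring bonds?

A: C3-C6, C3-C4, C7-C10 and C10-C1 gain double-bond character. C6-C7 and C1-C4, drawn double on the left, become ring bonds of the arene on the right.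

A: The step drawn here, read from left to right, is a loss of dihydrogen from a cyclohexa-1,4-diene to an arene.

B: Three things are open, then. How high is the saddle point between these two ends? Is that height one number, whichever kind of energy is quoted? From which point is it counted?

A: Let me fix the terms. Energies are given in electronic energy at ωB97M-V/def2-TZVP//B3LYP-D3(BJ)/def2-SVP in the gas phase, unless something else is named, and a barrier is counted from the reactant at its lowest located minimum. On that footing the step faces a barrier of 51.0 kcal/mol in electronic energy above the reactant at its lowest located minimum at ωB97M-V/def2-TZVP//B3LYP-D3(BJ)/def2-SVP in the gas phase.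

B: Now go through the kinds of energy, beginning with zero-point energy.

A: The climb comes out as a barrier of 46.4 kcal/mol in electronic energy with zero-point energy above the reactant at its lowest located minimum at ωB97M-V/def2-TZVP//B3LYP-D3(BJ)/def2-SVP in the gas phase.

B: And the next kind?

A: Here the step faces a barrier of 45.9 kcal/mol in enthalpy above the reactant at its lowest located minimum at ωB97M-V/def2-TZVP//B3LYP-D3(BJ)/def2-SVP in the gas phase.

B: What does the free energy of activation stand for?

A: It is the reversible work per mole that carries the reactant to the saddle point at fixed temperature and pressure, the quantity that enters the rate constant of the step.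

B: Its value in the harmonic treatment?

A: The step faces a barrier of 46.8 kcal/mol in free energy (harmonic, 1 atm) above the reactant at its lowest located minimum at ωB97M-V/def2-TZVP//B3LYP-D3(BJ)/def2-SVP in the gas phase.

B: And with the low modes treated apart?

A: The climb then stands at a barrier of 46.8 kcal/mol in free energy (low modes after Grimme, 1 atm) above the reactant at its lowest located minimum at ωB97M-V/def2-TZVP//B3LYP-D3(BJ)/def2-SVP in the gas phase.

B: What about the shift from the bare electronic energy?

A: Going from electronic energy to free energy (harmonic, 1 atm) at B3LYP-D3(BJ)/def2-SVP in the gas phase lowers the barrier, counted from the reactant at its lowest located minimum, by 4.2 kcal/mol. With the low modes treated apart, going from electronic energy to free energy (low modes after Grimme, 1 atm) at B3LYP-D3(BJ)/def2-SVP in the gas phase lowers the barrier, counted from the reactant at its lowest located minimum, by 4.3 kcal/mol.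

B: Now change the standard state.

A: The harmonic count comes to a barrier of 46.8 kcal/mol in free energy (harmonic, 1 M) above the reactant at its lowest located minimum at ωB97M-V/def2-TZVP//B3LYP-D3(BJ)/def2-SVP in the gas phase. The count after Grimme comes to a barrier of 46.8 kcal/mol in free energy (low modes after Grimme, 1 M) above the reactant at its lowest located minimum at ωB97M-V/def2-TZVP//B3LYP-D3(BJ)/def2-SVP in the gas phase.

B: Every barrier so far starts from the reactant at its lowest located minimum. Is there another zero?

A: The minimum at the reactant end of the path is a starting point of its own. Counted from it, the step faces a barrier of 51.0 kcal/mol in electronic energy above the minimum at the reactant end of the path at ωB97M-V/def2-TZVP//B3LYP-D3(BJ)/def2-SVP in the gas phase.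

B: And where does the step lead?

A: The path closes with a reaction energy in electronic energy between the minima at the two ends of the path at B3LYP-D3(BJ)/def2-SVP in the gas phase that comes to -0.1 kcal/mol.

B: The step also has a reaction energy in electronic energy between the minima at the two ends of the path at ωB97M-V/def2-TZVP//B3LYP-D3(BJ)/def2-SVP in the gas phase that comes to 2.4 kcal/mol.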